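Which of the two new bonds gets going first when these two molecules meet? Here is the step as drawn: `CC(=O)[C:9]#[N+:3][N-:8]C.C/[N:4]=[CH:1]/CC(F)(F)F>>CC(=O)[C:9]1=[N:3][N:8](C)[C@@H:1](CC(F)(F)F)[N:4]1C`. The step drawn here, read from left to right, is a 1,3-dipolar cycloaddition of a nitrile imine to an imine. Partner A is `C[N-:8][N+:3]#[C:9]C(C)=O`, which bears N3, N8 and C9, and partner B is `C/[N:4]=[CH:1]/CC(F)(F)F`, which bears C1 and N4.

Start with what you can read off the drawing. An acetyl group sits on C9 and a methyl group on N8. In partner B, a methyl group sits on N4 and a trifluoroethyl group on C1. What has to happen? Two bonds form, C9-N4 and N8-C1, and they close a five-membered ring. N4-C1 drops to a single bond. C9-N3, drawn as a triple bond in partner A, stands as a double bond in the ring. That leaves you with some open questions. Do both new bonds grow at once? Which way does charge flow? What does the step cost, and where does it end?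

Go to the saddle point. The optimised structure has C9-N4 at 2.09 Å and N8-C1 at 2.69 Å at the transition state. The closed ring has C9-N4 measuring 1.42 Å at the product end of the path and N8-C1 measuring 1.47 Å. How far has each bond come? The charges are IAO charges and the bond orders are of Wiberg's kind, in the IAO basis, at B3LYP-D3(BJ)/def2-SVP. C9-N4 has made 26% of its change in bond order at the transition state, and N8-C1 has made 8% of its change in bond order. Along the path N8-C1 lags behind C9-N4. The transition state is early, and the path runs in two stages through a single transition state, with no minimum between them. What moves in the reaction coordinate? You find a single imaginary frequency of 233i cm-1, and of the stretching of the two forming bonds in the imaginary mode, C9-N4 makes up 92%.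

And the charge? Partner B has given up 0.12 e of charge at the transition state, and partner A has taken up 0.12 e of charge at the transition state.

Now for the energies. Unless something else is named, barriers are counted from the complex of the two partners and given in electronic energy, in the gas phase, at ωB97M-V/def2-TZVP//B3LYP-D3(BJ)/def2-SVP. How high is the climb? The calculation gives a 9.1 kcal/mol barrier at ωB97M-V/def2-TZVP//B3LYP-D3(BJ)/def2-SVP in the gas phase, in electronic energy, above the complex of the two partners. What does it cost to bend each partner into shape? The electronic distortion energy of partner B at B3LYP-D3(BJ)/def2-SVP in the gas phase, 1.6 kcal/mol, is smaller than that of partner A, 12.1 kcal/mol. Where does the step end? The ring-closed product comes with a -51.6 kcal/mol reaction energy at ωB97M-V/def2-TZVP//B3LYP-D3(BJ)/def2-SVP in the gas phase, in electronic energy, between the minima at the two ends of the path.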